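How high is the barrier for this step? Before you answer, look at the drawing: `[CuH:4]<-1(<-[C:2]2N(c3c(cccc3C)C)C=CN2c2c(C)cccc2C)<-[CH2:3]=[CH:1]1Cn1sc(=O)n(Cc2ccccc2)c1=O>>[Cu:4]([C@@H:1](Cn1sc(n(c1=O)Cc1ccccc1)=O)[CH3:3])<-[C:2]1N(C=CN1c1c(cccc1C)C)c1c(cccc1C)C`. What sits on the metal? The ligands of Cu4 at the start include a dixylyl imidazolylidene carbene. You also find H4 bound to Cu4, and the alkene C1-C3 held side-on. C3 is a terminal methylene carbon, while C1 carries a heterocyclic ring through a methylene link, and that ring bears a benzyl group. What kind of step is this? What happens here is an insertion of an alkene into a copper-hydrogen bond that leaves copper on the inner carbon. Which atoms move? As drawn, C3-H4 forms while Cu4-H4 and Cu4-C3 break. OrbMol v2 (a neural network potential) produced energies and geometries; OrbMol v2 imitates ωB97M-V/def2-TZVPD, and a small network trained at this level on similar steps corrected both geometries and energies. Now turn to what the drawing leaves open. Which way does the hydrogen add? The drawing set the direction of addition, the calculation did not find it, and the direction with Cu4 on C3 is not told here. Does the hydride have another target in the molecule? Whether the hydride would take another group of the molecule first was not examined. Which spin state applies? All three points were computed as singlets. Now follow the shape through the three points, and watch H4 before anything else. At the start Cu4-H4 is 1.56 Å, at the saddle point 1.61 Å, while C3-H4 is 1.56 Å in the transition structure and 1.09 Å at the end. What happens to the alkene carbons? Cu4-C3 goes from 2.01 Å through 2.02 Å in the transition structure to 2.98 Å, and C1-C3 passes from 1.39 Å through 1.45 Å at the transition state to 1.53 Å. In the final structure, C3 is a methyl group, and C1 carries Cu4, that methyl group, one hydrogen and the methylene link to the ring. What holds the copper there? Cu4-C1 is 1.95 Å at the end, and Cu4-C2 goes from 1.91 Å in the transition structure to 1.93 Å at the end. Now you can return to the opening question. Values are gas-phase electronic energy, counted from the starting minimum. The step has an activation barrier of 15.0 kcal/mol. A single initial conformer lies behind the barrier. And how far down does the step end? The second minimum sits 16.2 kcal/mol below the first, and from there you read off 31.2 kcal/mol for the reverse step. Zero-point energy is missing from the electronic energies, and a hydrogen moves in this step. Only this one step of the cycle was calculated.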